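`CC(C)CC[C@:1]1([N:9](C)C)[N:4]=[N:2]1`

Read the drawing from the reacting carbon outward. C1 carries a dimethylamino group through N9 and a branched isopentyl chain through a methylene carbon, and its two remaining bonds go to the ring nitrogens N2 and N4. The step as drawn is `CC(C)CC[C@:1]1([N:9](C)C)[N:4]=[N:2]1>>CC(C)CC[C:1][N:9](C)C.[N:4]#[N:2]`. As drawn, from left to right, this step is a loss of dinitrogen from a diazirine to a carbene. The reactant, `CC(C)CC[C:1]1([N:9](C)C)[N:4]=[N:2]1`, has a three-membered ring of C1, N2 and N4, with a double bond between N2 and N4. C1 is the one carbon of that ring and holds no hydrogen: three of its four bonds go to nitrogen and one goes to the chain. N9 stands outside the ring as a neutral amine nitrogen with two methyl groups. The chain carbon bonded to C1 is a methylene, a second methylene stands next to it, and then comes the branch point with its two methyl groups. No formal charge is drawn on any atom of the reactant, and none on either product. The chain and the methyl groups on N9 keep the same bonds on both sides of the arrow, so the reacting atoms are C1, N2 and N4, with N9 attached to C1. Two bonds break, C1-N4 and C1-N2, and the ring is gone. N2 and N4 leave as one molecule, and their bond, double in the ring, is drawn triple in `N#N`. What stays behind is `CC(C)CC[C:1][N:9](C)C`, where C1 now bears two groups, the dimethylamino nitrogen N9 and the chain, and no other atom. The geometries come from B3LYP-D3(BJ)/def2-SVP; the barriers, electronic energies in the gas phase, count from the reactant at its lowest located minimum. 17.2 kcal/mol at B3LYP-D3(BJ)/def2-SVP, 19.6 kcal/mol at ωB97M-V/def2-TZVP: this step's barrier moves by +2.4 kcal/mol between the two. That move has a median of +1.3 kcal/mol in its class (56 steps computed alike) and runs from -0.2 kcal/mol to +2.7 kcal/mol in eight of ten: this step lies inside that span. For a next step of this class computed alike: add the class's median to the barrier at B3LYP-D3(BJ)/def2-SVP and allow for 1.5 kcal/mol: in eight of ten or more of these steps the sum lay that near the barrier at ωB97M-V/def2-TZVP. This step's own sum, 18.5 kcal/mol, misses its barrier at ωB97M-V/def2-TZVP by 1.1 kcal/mol: within the allowance; taken as it is, the barrier at B3LYP-D3(BJ)/def2-SVP misses that at ωB97M-V/def2-TZVP by 2.4 kcal/mol; this step is one of the 56 steps counted.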